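`C[C@H]([C:9]#[CH:6])[CH2:8][OH:7]`

In this case the hydroxyl oxygen O7 sits on the methylene carbon C8, and the neighbouring carbon bears a methyl group and an alkyne whose inner carbon is C9 and whose terminal carbon is C6. The reaction as drawn is `C[C@H]([C:9]#[CH:6])[CH2:8][OH:7]>>C[C@@H]1/[C:9](=[CH:6]/[OH:7])[CH2:8]1`. On the right a three-membered ring holds C8, C9 and the methyl-bearing carbon, and O7 now sits on C6 outside the ring. Two bonds form, C8-C9 and O7-C6; C8-O7 breaks, and C9-C6 drops from a triple to a double bond.

From these structures the forecaster pictured the alkyne displacing the hydroxyl from C8. It reasoned that the hydroxyl would be a poor leaving group and that the alkyne would be a weak nucleophile. The forecaster concluded that the barrier would be very high. The forecaster expected C8-O7 to stretch first in concert with the approach of C8 toward C9. O7 would then hover near the alkyne and would swing onto C6 only afterward. One transition state should govern the ring closure and the departure of O7, and O7-C6 should finish on the downhill side. That would make a path in two stages. The forecaster inferred a late transition state that would resemble the closed ring with O7 largely detached.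

Throughout, unless something else is named, an energy here is an electronic energy at B3LYP-D3(BJ)/def2-SVP in the gas phase, and a barrier is counted from the minimum at the reactant end of the path. Likewise, by bond order is meant the Wiberg bond order in the IAO basis.

Where on the path does the transition state lie? The transition state comes at 39% of the stretch of the path in which the bonds change. The atoms to look at there are C8, O7 and C6: at 39% of the stretch of the path in which the bonds change the electronic energy at B3LYP-D3(BJ)/def2-SVP in the gas phase is 72.5 kcal/mol above the minimum at the reactant end of the path, with C8-C9 at 2.42 Å (bond order 0.32), O7-C6 at 1.47 Å (0.83), C8-O7 at 1.97 Å (0.41). The calculation gives a barrier in electronic energy above the minimum at the reactant end of the path at ωB97M-V/def2-TZVP//B3LYP-D3(BJ)/def2-SVP in the gas phase that comes to 76.8 kcal/mol. The path itself has a barrier in electronic energy above the minimum at the reactant end of the path at B3LYP-D3(BJ)/def2-SVP in the gas phase that comes to 72.5 kcal/mol. The blind forecast of 62.0 kcal/mol for the barrier in electronic energy above the minimum at the reactant end of the path at B3LYP-D3(BJ)/def2-SVP in the gas phase lies 10.5 kcal/mol under the calculated value. On the position of this saddle point, the blind forecast that the transition state would be late does not hold: the three forming and breaking bonds have made 56% of their change in bond order at the transition state, on average: by that measure (under 40% early, over 60% late) it is central; where it lies on the way, in per cent of the stretch, is another measure.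

Do the bonds change together or one after the other? Along the path C8-C9 lags behind O7-C6. Of the two forming bonds, O7-C6 reaches half of its change at 21% of the stretch of the path in which the bonds change, and C8-C9 reaches half of its change at 49% of that stretch. The forecast that O7 would swing onto C6 only after C8 had approached C9 does not hold. Regarding C8-O7 and O7-C6, the blind forecast that C8-O7 would change before O7-C6 along the path has the numbers leaning against it: the bond orders at the transition state put O7-C6 ahead, though it does not lead by enough on every measure for a firm call. The forecast that the path would run in two stages does not hold: the path runs in one stage.

Next, at C8 and C9, at 98% of the stretch of the path in which the bonds change the electronic energy at B3LYP-D3(BJ)/def2-SVP in the gas phase is 20.6 kcal/mol above the minimum at the reactant end of the path, with C8-C9 at 1.60 Å (bond order 0.89), O7-C6 at 1.38 Å (1.03), C8-O7 at 2.50 Å (0.03). At 98% of that stretch the path is not yet at its end: the energy there lies 23.1 kcal/mol above the minimum at the product end of the path. In the calculation the step has a reaction energy in electronic energy between the minima at the two ends of the path at B3LYP-D3(BJ)/def2-SVP in the gas phase that comes to -2.5 kcal/mol.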